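`C[C:4](c1ccccc1)=[CH2:6].FC(F)(F)[C:7](=[O:10])[O:3][OH:1]>>C[C@:4]1(c2ccccc2)[CH2:6][O:1]1.FC(F)(F)[C:7]([OH:10])=[O:3]`

`CC(C)[C:4](C)=[CH2:6].FC(F)(F)[C:7](=[O:10])[O:3][OH:1]>>CC(C)[C@:4]1(C)[CH2:6][O:1]1.FC(F)(F)[C:7]([OH:10])=[O:3]`

As drawn, from left to right, either reaction is an epoxidation of an alkene by a peracid (the Prilezhaev reaction).

The two reactions differ at a single place: the group on C4 is a phenyl ring in the phenyl member and an isopropyl group in the isopropyl member. The alkene in each has the double bond C6-C4, with C6 a terminal methylene end and C4 carrying a methyl group beside the varied group. The oxidant in both is trifluoroperacetic acid: C7 bears a trifluoromethyl group and the carbonyl oxygen O10, and is joined through O3 to O1, which holds the hydrogen H1. In both reactions as drawn, O1 passes from the peracid to the alkene: C6-O1 and C4-O1 form, while O1-O3 and O1-H1 break. H1 moves to O10, where H1-O10 forms. C6-C4 drops to a single bond, O3-C7 rises to a double bond and C7-O10 drops to a single bond. The varied group is joined directly to C4, a reacting atom that gains a bond to O1; the group itself takes part in none of the bonds that form or break. The products of each reaction are an epoxide, whose three-membered ring consists of C4, C6 and O1, and trifluoroacetic acid, in which O3 is the carbonyl oxygen and O10 carries the former H1. In the epoxide, C4 keeps the methyl group and the varied group.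

Both levels use one set of geometries, optimised at B3LYP-D3(BJ)/def2-SVP; gaps of 1.0 kcal/mol or less are left uncalled; electronic energy and the gas phase apply to every barrier here; the zero of both barriers is the separated molecules.

The barriers at M06-2X/def2-TZVP are 18.4 kcal/mol for the phenyl member and 17.3 kcal/mol for the isopropyl member; the isopropyl member's is the lower by 1.1 kcal/mol.

For the phenyl member the barrier at ωB97M-V/def2-TZVP is 15.0 kcal/mol, for the isopropyl member it is 13.8 kcal/mol; the isopropyl member's is the lower by 1.2 kcal/mol.

Going from M06-2X/def2-TZVP to ωB97M-V/def2-TZVP, the barrier of the phenyl member moves by -3.4 kcal/mol, that of the isopropyl member by -3.5 kcal/mol; with its sign, as the isopropyl member's barrier less the phenyl member's, the gap reads -1.1 kcal/mol and then -1.2 kcal/mol: a move of 0.1 kcal/mol.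

Among 570 counted pairs that 412 reactions of the class form, 4.1 kcal/mol is the median size of a barrier's move and 0.2 kcal/mol that of a gap's; eight of ten gaps move by 0.5 kcal/mol or less; among the 443 pairs with a called gap at M06-2X/def2-TZVP the order is the same at ωB97M-V/def2-TZVP for 422, the other way round for none and too close to call for 21; this pair is one of those counted.

Turning to a further pair of the class, the gap at ωB97M-V/def2-TZVP is estimated as the gap at M06-2X/def2-TZVP, plus or minus 0.5 kcal/mol in eight cases of ten; a single barrier is another matter: its median move, 4.1 kcal/mol, is at least twice the gap's, 0.2 kcal/mol; these numbers leave aside how near either level comes to the truth.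

Here the gap moves by 0.1 kcal/mol, which is within the allowance of 0.5 kcal/mol; and the order stands: the lower barrier is the isopropyl member's at M06-2X/def2-TZVP and at ωB97M-V/def2-TZVP.

How often such an estimate holds was counted on some computed cases of the class; for further cases it may hold less often.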